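Let us start at the reactant end of the path, with two separate molecules on the board. On the left we draw the nitrile sulfide `Clc1ccc([C:2]#[N+:6][S-:7])cc1`. Reading along its chain, C2 carries a para-chlorophenyl ring and is joined to N6 by a triple bond, and N6 is joined to S7. N6 bears the formal positive charge and S7 the formal negative one. Beside it we draw the alkene `CC(=O)O[CH:8]=[CH2:4]`. Here C8 and C4 share a double bond, C8 carries an acetoxy group through its oxygen, and C4 is a methylene end. Now we write the right-hand side: `CC(=O)O[C@@H:8]1[C:2](c2ccc(Cl)cc2)=[N:6][S:7][CH2:4]1`. The product holds a five-membered ring. As drawn, from left to right, this step is a 1,3-dipolar cycloaddition of a nitrile sulfide to an alkene.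

Let us walk round that ring atom by atom: C2 is bonded to C8, C8 to C4, C4 to S7, S7 to N6, and N6 back to C2. In the product, C8 carries one hydrogen and C4 two. Comparing the drawings, two bonds form, C2-C8 and S7-C4. C8-C4 drops to a single bond. C2-N6 is drawn triple on the left and double on the right. The acetoxy group stays on C8, and the para-chlorophenyl ring stays on C2.

We need two conventions on the board. Unless something else is named, an energy here is an electronic energy at B3LYP-D3(BJ)/def2-SVP in the gas phase, and a barrier is counted from the complex of the two partners. Also, bond orders are Wiberg bond orders in the IAO basis.

How long are C2-C8 and S7-C4 at a point on the climb, and what is the energy there? 24% into the stretch of the path in which the bonds change, the electronic energy at B3LYP-D3(BJ)/def2-SVP in the gas phase stands at 12.8 kcal/mol above the complex of the two partners; C2-C8 is 2.48 Å long (bond order 0.12), S7-C4 is 2.79 Å long (0.14).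

Next we turn to the saddle point itself. Where does the transition state lie? The transition state lies at 41% of the stretch of the path in which the bonds change. How far have the bond changes come there? Judged by how far the bond changes have come, the transition state is early. And how high is it? The calculation gives a barrier of 15.1 kcal/mol in electronic energy above the complex of the two partners at B3LYP-D3(BJ)/def2-SVP in the gas phase. Beside it stands a barrier of 17.2 kcal/mol in electronic energy above the complex of the two partners at ωB97M-V/def2-TZVP//B3LYP-D3(BJ)/def2-SVP in the gas phase.

The path runs in one stage. Once more we read C2-C8 and S7-C4. 97% into the stretch of the path in which the bonds change, the electronic energy at B3LYP-D3(BJ)/def2-SVP in the gas phase stands at 20.8 kcal/mol below the complex of the two partners; C2-C8 is 1.62 Å long (bond order 0.92), S7-C4 is 2.12 Å long (0.89). At 97% of that stretch the path is not yet at its end: the energy there lies 14.0 kcal/mol above the minimum at the product end of the path. Between the two minima we have a reaction energy in electronic energy between the minima at the two ends of the path at B3LYP-D3(BJ)/def2-SVP in the gas phase that comes to -34.8 kcal/mol. With the geometries unchanged, a better level, ωB97M-V/def2-TZVP, gives this step a reaction energy of -45.0 kcal/mol.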